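Begin at the reactant end of the path, before any bond has started to change. Here is the whole step, with labels on the reacting atoms: `COC(=O)[C@:4]12C[C@@](C)([N+](=O)[O-])[C@H:5]([CH:9]=[CH:3]1)[O:1][C:2]2=O>>COC(=O)[C:4]1=[CH:3][CH:9]=[CH:5][C@](C)([N+](=O)[O-])C1.O=[C:2]=[O:1]`. The step drawn here, read from left to right, is a retro-Diels-Alder loss of carbon dioxide from the bicyclic adduct of a 2-pyrone and an alkene.

What do you have on the left? One molecule, with two bridgehead carbons, C4 and C5, joined by three bridges of two atoms each. One bridge is the alkene: C3 stands on C4, C9 stands on C5, and C3 and C9 share the double bond. Another is the lactone bridge: the carbonyl carbon C2 stands on C4, and the ring oxygen O1 stands on C5, with O1 and C2 bonded to each other. The remaining bridge is saturated: a methylene carbon on C4, then a quaternary carbon on C5. Any two bridges, with the bridgeheads, make a six-membered ring.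

And what does the molecule bear at the reacting atoms? C4 carries a methyl ester group and no hydrogen. C5 carries one hydrogen, and right next to it stands the quaternary carbon with its methyl group and its nitro group. C3 and C9 carry one hydrogen each. The methylene carbon is the neighbour of C4 in the saturated bridge.

Which bonds have to go? Two bonds break, C4-C2 and C5-O1, and these are the two that tie the lactone bridge to the bridgeheads. No new link appears between atoms that were apart at the start. What changes elsewhere is the order of bonds already there. C4-C3 rises to a double bond. C9-C5 rises to a double bond. C3-C9 drops to a single bond. O1-C2 rises to a double bond, and C2, with O1 and its carbonyl oxygen, leaves as carbon dioxide.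

What do you have on the right? Two molecules, `COC(=O)[C:4]1=[CH:3][CH:9]=[CH:5][C@](C)([N+](=O)[O-])C1` and `O=C=O`. The larger one is a six-membered carbon ring holding a diene that runs from C4 through C3 and C9 to C5. The ester group stands on the C4 end of that diene, and the carbon with the methyl and nitro groups stands on the C5 end.

Where between these two ends of the path does the saddle point lie?

A bond's progress is the share made of its change in Wiberg bond order from end to end of the path; the energies, electronic, in the gas phase, at B3LYP-D3(BJ)/def2-SVP, count from the minimum at the reactant end of the path. The step has a barrier of 29.2 kcal/mol and a reaction energy of -17.4 kcal/mol. The saddle point in numbers: C4-C2 1.85 Å (bond order 0.53) and C5-O1 2.09 Å (bond order 0.31). There the two breaking bonds have come 54% of their way on the mean; in its class, 246 steps computed alike, the median is 54% and eight of ten lie between 53% and 55%: this step lies at that median. Up to a reaction energy of -9.5 kcal/mol, their median, these steps make up the more downhill half, with saddle points at a median of 54%; the other half at 54%: within a point of each other: in this class the two halves do not part; this step is of the more downhill half. Beside two other classes computed alike, from the most downhill on, each with its median reaction energy and the median of how far the bonds have come at its saddle points: a transfer of two hydrogens from a dihydroarene to an alkene, drawn as one step, 33 steps: -39.0 kcal/mol, 40%; this step's class, 246 steps: -9.5 kcal/mol, 54%; a four-electron ring opening of a 1-azetine, 354 steps: -6.3 kcal/mol, 47%. Of every 100 steps of this step's class 0 have the bond in C4-C2's place further along at the saddle point, 100 the one in C5-O1's place, and in 0 the two are level or no call can be made; in this step C5-O1 is the further along. In this step's class the bonds have come within one point of the class's median in eight of ten or more of the steps: so much to allow for on a next step of the class. On the same geometries the more reliable ωB97M-V/def2-TZVP gives this step a barrier of 36.3 kcal/mol and a reaction energy of -12.8 kcal/mol.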